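Student: When I quote a barrier for the addition of `[CH2:7]=[O:8]` to `C/C(N)=C/[C-:9]=[NH2+:5]`, how far does the number move with the level of theory?

Tutor: Let us begin with the bonds. C7-C9 forms, joining the methylene carbon of the aldehyde to the carbon that carries the formal negative charge. O8-H5 forms, and N5-H5 breaks, so one hydrogen passes from the positively charged nitrogen to the oxygen. C7-O8 drops to a single bond. The product is `[H]/[N:5]=[C:9](\C=C(\C)N)[CH2:7][OH:8]`, an imine with a hydroxymethyl group on C9.

Now count the reacting atoms: C9, C7, O8, H5 and N5. At the saddle point they form a ring of five atoms. The saddle point and the minima on both sides of it were optimised at B3LYP-D3(BJ)/def2-SVP in the gas phase; every other level is a single point on those structures.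

Two questions are open. What does the dispersion term do to the climb? And what happens to it when the energy is taken at another level?

A word on convention comes before any energy: what follows is electronic energy at B3LYP-D3(BJ)/def2-SVP in the gas phase wherever nothing else is named, with each barrier counted from the separated molecules.

As for the dispersion term, at B3LYP-D3(BJ)/def2-SVP, in electronic energy, the D3(BJ) dispersion term lowers the barrier, counted from the separated molecules, by 3.8 kcal/mol.

For the change of level, the calculation gives a clear reply: going from B3LYP-D3(BJ)/def2-SVP to ωB97M-V/def2-TZVP//B3LYP-D3(BJ)/def2-SVP, in electronic energy in the gas phase, raises the barrier, counted from the separated molecules, by 8.2 kcal/mol.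

Only now the barriers themselves, which tell you what has to stand beside any number you quote. By the calculation, keeping the structures of the saddle point and of the minima on both sides as B3LYP-D3(BJ)/def2-SVP gave them, the barrier in electronic energy above the separated molecules in the gas phase is 19.2 kcal/mol at B3LYP-D3(BJ)/def2-SVP, 23.0 kcal/mol at B3LYP/def2-SVP and 27.3 kcal/mol at ωB97M-V/def2-TZVP.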